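`CC[C:1](=[O:3])/[C:7](C(F)F)=[C:9](/C)[O:2][SiH:5](C)C>>CC/[C:1]([O:3][SiH:5](C)C)=[C:7](\C(F)F)[C:9](C)=[O:2]`

`CC[C:1](=[O:3])/[C:7](C=O)=[C:9](/C)[O:2][SiH:5](C)C>>CC/[C:1]([O:3][SiH:5](C)C)=[C:7](\C=O)[C:9](C)=[O:2]`

Each of the two reactions drawn here, read from left to right, is a 1,5-shift of a silyl group between the two oxygens of a silyl enol ether of a 1,3-dicarbonyl compound.

The difluoromethyl member and the formyl member share one reacting chain: O3, C1, C7, C9 and O2. C1 carries an ethyl group and is a ketone carbon, double-bonded to O3. C7-C9 is a double bond, and C9 carries a methyl group and O2. O2 holds the silicon atom Si5, which bears one hydrogen and two methyl groups. In both reactions O3-Si5 forms and O2-Si5 breaks, and Si5 passes from one oxygen to the other. Along the chain, C1-C7 rises to a double bond, C9-O2 rises to a double bond, O3-C1 drops to a single bond and C7-C9 drops to a single bond. The one group that is changed stands on C7: a difluoromethyl group in the difluoromethyl member, a formyl group in the formyl member. C7 is the middle atom of the chain. It keeps its three neighbours and is bonded to neither oxygen: C1 lies between it and O3, C9 between it and O2. Each product is again a silyl enol ether, with Si5 on O3 and the ethyl group on the enol carbon C1, while C9 has become the carbonyl carbon of an acetyl group on C7.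

A gap is called only where it is larger than 1.0 kcal/mol; the two barriers have the same kind of zero: the reactant at its lowest located minimum; the energies in both media rest on the geometries optimised in the gas phase; the kind of energy and the level stay the same throughout: electronic energy, at B3LYP-D3(BJ)/def2-SVP.

The difluoromethyl member's barrier stands at 5.7 kcal/mol and the formyl member's at 5.3 kcal/mol in the gas phase: 0.4 kcal/mol apart, and so too close to call.

The difluoromethyl member comes to a barrier of 6.5 kcal/mol in a conductor-like polarizable continuum model of toluene, the formyl member to one of 5.1 kcal/mol: the formyl member has the lower barrier, by 1.4 kcal/mol.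

From the gas phase to the conductor-like model of toluene the difluoromethyl member's barrier moves by +0.8 kcal/mol and the formyl member's by -0.2 kcal/mol: the gap (the formyl member's barrier less the difluoromethyl member's) goes from -0.4 kcal/mol to -1.4 kcal/mol and so moves by 1.0 kcal/mol.

Among 42 counted pairs that 51 reactions of the class form, a single barrier moves by a median of 0.5 kcal/mol, the gap of a pair by a median of 0.1 kcal/mol, signs left aside; eight of ten gaps stay within 0.4 kcal/mol; the order that is called in the gas phase, in 16 pairs, stands in the conductor-like model of toluene in 14, is turned round in none and is too close to call in 2; this pair is one of those counted.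

As for a further pair of this class, take the gap in the gas phase as the estimate of the gap in the conductor-like model of toluene, usually to within 0.4 kcal/mol; the barriers themselves move at least twice as far: 0.5 kcal/mol in the median against 0.1 kcal/mol; none of these numbers says how accurate the continuum model is.

With 1.0 kcal/mol, the move of this pair's gap lies beyond the allowance of 0.4 kcal/mol; in the gas phase the two are too close to call; in the conductor-like model of toluene the formyl member has the lower barrier.

How often such an estimate holds was counted on some computed cases of the class; for further cases it may hold less often.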